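`CC(C)[CH:8]=[C:4]=O.CC(C)[CH:1]=[C:5]=O`

Each reaction joins two ketenes. One partner is `CC(C)C=C=O`, with an isopropyl group on C8, the carbon doubly bonded to C4. The other partner has a substituted carbon, C1, doubly bonded to C5. It is `O=[C:5]=[CH:1]Br` in the bromo member, with bromine on C1, and `CC(C)C=C=O` in the isopropyl member, with a second isopropyl group on C1. The drawn products are four-membered rings, `CC(C)[C@H:8]1[C:4](=O)[C@H:1](Br)[C:5]1=O` and `CC(C)[C@H]1C(=O)[C@H](C(C)C)C1=O`.

Two bonds form, C8-C5 and C4-C1. C8-C4 drops to a single bond, and C1-C5 drops to a single bond. The change between the members sits on C1, an atom that takes on a new bond and keeps its bond to C5. C8, C4 and C5 carry the same groups in both members.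

What does swapping the group on C1 do to the barrier? For the energies, barriers are counted from the separated molecules; unless something else is named they are given in electronic energy, in the gas phase, at ωB97M-V/def2-TZVP//B3LYP-D3(BJ)/def2-SVP. Going from the isopropyl member to the bromo member lowers the barrier in electronic energy above the separated molecules at ωB97M-V/def2-TZVP//B3LYP-D3(BJ)/def2-SVP in the gas phase by 5.8 kcal/mol, from 16.7 kcal/mol to 10.9 kcal/mol.

Now the transition state of each member. The varied group stands on C1. The bond to ask about is C4-C1, the new bond at that atom. Beside it stands C8-C5, the new bond at C5, the neighbour of C1. How long is each? C4-C1 at the transition state of the bromo member, 2.67 Å, is longer than C8-C5, 1.69 Å. In the other member, C8-C5 at the transition state of the isopropyl member, 1.70 Å, is shorter than C4-C1, 2.70 Å.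

Now to bond orders: bond orders are Wiberg bond orders in the IAO basis, at B3LYP-D3(BJ)/def2-SVP. Which of the two new bonds has come further in each member? At the transition state of the bromo member, C8-C5 is further along than C4-C1, and at the transition state of the isopropyl member, C8-C5 is further along than C4-C1.

Where on the path does the saddle point stand, and how evenly do the two bonds change? The transition state is central in both members, and the two members are about the same in the C8-C5 distance, the mean share of their change in bond order that the two forming bonds have made and the synchronicity, all at the transition state.

With the ring closed, where does each reaction end? The reaction energy in electronic energy between the separate, relaxed molecules of the two sides at ωB97M-V/def2-TZVP//B3LYP-D3(BJ)/def2-SVP in the gas phase for the bromo member, -31.5 kcal/mol, is lower than that for the isopropyl member, -30.4 kcal/mol.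

One more pair of barriers remains. The barrier in electronic energy above the separated molecules at B3LYP-D3(BJ)/def2-SVP in the gas phase for the bromo member, 7.1 kcal/mol, is lower than that for the isopropyl member, 12.8 kcal/mol.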